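In `C[NH:4][O:3][C:6](N)=O` the nitrogen N4 carries a methyl group and one hydrogen and is bonded to the oxygen O3. O3 in turn is bonded to the carbonyl carbon C6, which also bears an amino group and the doubly bonded oxygen. The three atoms N4, O3 and C6 thus stand in a row, with O3 in the middle. In the product `C[N@@H+:4]([O-:3])[C:6](N)=O` the row is rearranged: C6 now sits on N4, while O3 remains on N4 and has no other partner. N4 then has four substituents and a formal positive charge, and O3 has a formal negative charge. Two bonds change in the same step: N4-C6 forms and C6-O3 breaks, while the bond between N4 and O3 is drawn single on both sides. The carbamoyl group therefore moves from the oxygen to the neighbouring nitrogen, and at the saddle point the reacting atoms N4, O3 and C6 form a ring of three atoms.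

How high is the climb to such a saddle point, and how much energy separates the neutral reactant from the product with its separated formal charges? And how much do these numbers move when the level of theory is changed while the structures stay as they were optimised? A convention comes before any answer: barriers are counted from the minimum at the reactant end of the path; unless something else is named they are given in electronic energy, in the gas phase, at B3LYP-D3(BJ)/def2-SVP.

For the climb the calculation gives a 43.0 kcal/mol barrier in electronic energy above the minimum at the reactant end of the path at B3LYP-D3(BJ)/def2-SVP in the gas phase. Between reactant and product it gives a reaction energy of 21.8 kcal/mol in electronic energy between the minima at the two ends of the path at B3LYP-D3(BJ)/def2-SVP in the gas phase.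

The next level in line carries the same name apart from the dispersion term. Here the calculation gives a 43.5 kcal/mol barrier in electronic energy above the minimum at the reactant end of the path at B3LYP/def2-SVP//B3LYP-D3(BJ)/def2-SVP in the gas phase. According to the calculation, going from B3LYP-D3(BJ)/def2-SVP to B3LYP/def2-SVP//B3LYP-D3(BJ)/def2-SVP, in electronic energy in the gas phase, moves the barrier, counted from the minimum at the reactant end of the path, by 0.5 kcal/mol, which counts as about the same. The two end points are separated by a reaction energy of 23.0 kcal/mol in electronic energy between the minima at the two ends of the path at B3LYP/def2-SVP//B3LYP-D3(BJ)/def2-SVP in the gas phase.

The third level differs in both parts of its name. For the same step the calculation gives a 41.6 kcal/mol barrier in electronic energy above the minimum at the reactant end of the path at M06-2X/def2-TZVP//B3LYP-D3(BJ)/def2-SVP in the gas phase, and for the two ends of the path a reaction energy of 21.2 kcal/mol in electronic energy between the minima at the two ends of the path at M06-2X/def2-TZVP//B3LYP-D3(BJ)/def2-SVP in the gas phase. Set against the starting value, the calculation finds that going from B3LYP-D3(BJ)/def2-SVP to M06-2X/def2-TZVP//B3LYP-D3(BJ)/def2-SVP, in electronic energy in the gas phase, lowers the barrier, counted from the minimum at the reactant end of the path, by 1.3 kcal/mol.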